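Student: Which bonds have to be made and broken to get from left to right in `CC(=O)[CH:2]=[N+:9]=[N-:5].O=S(=O)(c1ccc(Cl)cc1)[C:7]#[N:8]>>CC(=O)[C@@H:2]1[N:9]=[N:5][N:8]=[C:7]1S(=O)(=O)c1ccc(Cl)cc1`?

Tutor: Two bonds have to be made, C2-C7 and N5-N8. As drawn, from left to right, this step is a 1,3-dipolar cycloaddition of a diazo compound to a nitrile. Take the left side next. The diazo compound is a short chain: C2 carries one hydrogen and an acetyl group, and a double bond joins C2 to N9. N9 is doubly bonded in turn to the terminal atom N5. N9 bears a formal positive charge and N5 a formal negative one. The nitrile is a sulfonyl cyanide: C7 is triply bonded to N8 and singly bonded to a sulfur atom. That sulfur bears two oxygen atoms, each by a double bond, and a benzene ring with a chlorine atom opposite the sulfur. On the right stands one neutral molecule, built on a ring of five atoms in the order C2, N9, N5, N8, C7. C2-C7 joins the two carbon ends, and N5-N8 joins the two nitrogen ends. As for bonds to break, the drawing shows no pair of bonded atoms coming apart. C2-N9 drops to a single bond, and C7-N8 is a triple bond on the left and a double bond on the right. The two formal charges of the diazo group are gone in the product. C2 has four different neighbours on the right, namely hydrogen, the acetyl carbon, N9 and C7, and the drawing gives this centre one configuration. All energies are electronic energies in the gas phase; a reaction energy is the difference between the separate, relaxed molecules of the two sides; both levels are run on one set of geometries, from B3LYP-D3(BJ)/def2-SVP. The reaction energy of this step is -8.4 kcal/mol at M06-2X/def2-TZVP, -13.0 kcal/mol at ωB97M-V/def2-TZVP: the reaction energy shifts by -4.6 kcal/mol. Within the class, over 63 counted steps, the median shift is -4.5 kcal/mol, with eight of ten between -5.3 kcal/mol and -3.9 kcal/mol; this step is among those counted and lies inside that span. On a further step of the class, take 4.5 kcal/mol off its reaction energy at M06-2X/def2-TZVP to estimate the one at ωB97M-V/def2-TZVP, give or take 0.8 kcal/mol, that span's farthest reach from its median; what the margin covers is the shift's spread among the counted steps, not the error of either level. Worked on this step, -8.4 kcal/mol less 4.5 kcal/mol makes -12.9 kcal/mol; the value computed at ωB97M-V/def2-TZVP is -13.0 kcal/mol, 0.1 kcal/mol away, inside the margin.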